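Student: How high is the barrier when these two molecules close up to the four-membered lactam, and what does the transition state look like?

Let us begin with what a forecaster had to go on who was asked this before any number existed. It saw the drawn structures, the list of bonds that change, and the kind of energy that was wanted. It saw no length, no bond order and no energy. To have names for the molecules: partner A is `C[CH:1]=[C:8]=O`, which bears C1 and C8, and partner B is `C/[CH:6]=[N:5]\N`, which bears N5 and C6. The product is `C[CH:1]1[C:8](=O)[N:5](N)[CH:6]1C`, a ring of four atoms. As drawn, C6-C1 forms and N5-C8 forms, while C1-C8 drops to a single bond and C6-N5 drops to a single bond.

The forecaster reasoned that the two new bonds would not be equivalent. It thought that C8 should be the electrophilic site of its molecule. It reasoned that N5 carries a lone pair, and that the amino group next to it should make the nitrogen more willing to donate. The reach of that lone pair toward C8 was expected to be the dominant event. The carbon-carbon contact was expected to become attractive only once charge had built up on C1. For the geometry the forecaster expected the nitrogen-carbon distance to be the shorter of the two and the carbon-carbon distance to stay long. One bond advanced and the other lagging should average out, the forecaster argued, to a central transition state. For the energy, the forecaster judged that attack of nitrogen on this carbon should be easy. It expected the closing of a small ring and the bending of the cumulene to keep the barrier from vanishing.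

Now to the calculation, geometry first. In it, the path runs in one stage, and the reacting atoms form a ring of four atoms at the saddle point. The optimised saddle point has C6-C1 at 2.51 Å at the transition state. The forecast of 2.35 Å for C6-C1 came out 0.16 Å too short. The other new bond appears there as N5-C8 at 1.61 Å. On that distance, the forecast of 1.72 Å for N5-C8 came out 0.11 Å too long, which counts as a hit.

How far have the bonds come? A word on the measures: bond orders are Wiberg bond orders in the IAO basis and charges are IAO charges, at B3LYP-D3(BJ)/def2-SVP. By these, C6-C1 has covered 30% of the way to its product bond order at the transition state, and N5-C8 has covered 58% of the way to its product bond order. Beside them, on average the two forming bonds stand at 44% of their change in bond order. As to where the saddle point lies along the path, the blind forecast that the transition state would be central holds: the transition state is central.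

What does it cost each molecule to reach this shape? For the energies, energies are given in electronic energy at ωB97M-V/def2-TZVP//B3LYP-D3(BJ)/def2-SVP in the gas phase, unless something else is named, and a barrier is counted from the complex of the two partners. The comparison of the two partners is plain: the electronic distortion energy of partner B at B3LYP-D3(BJ)/def2-SVP in the gas phase, 17.7 kcal/mol, is smaller than that of partner A, 34.2 kcal/mol. Against these costs stands an electronic interaction energy of -26.9 kcal/mol between the two distorted partners at the transition state at B3LYP-D3(BJ)/def2-SVP in the gas phase.

That leaves your question about the height. Across the methods, keeping the structures of the saddle point and of the minima on both sides as B3LYP-D3(BJ)/def2-SVP gave them, the barrier in electronic energy above the complex of the two partners in the gas phase is 32.4 kcal/mol at B3LYP-D3(BJ)/def2-SVP, 34.6 kcal/mol at M06-2X/def2-TZVP and 34.5 kcal/mol at ωB97M-V/def2-TZVP. The blind forecast of 13.0 kcal/mol for the barrier in electronic energy above the complex of the two partners at ωB97M-V/def2-TZVP//B3LYP-D3(BJ)/def2-SVP in the gas phase came out 21.5 kcal/mol too low.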